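`C[CH:5]=[N+:2]=[N-:3].C[C:7](C)=[CH2:8]`

The single change sits on C5: one reaction has a methyl group there, the other a methoxycarbonyl group. The two molecules are `C[CH:5]=[N+:2]=[N-:3]` and `COC(=O)[CH:5]=[N+:2]=[N-:3]`, and each meets the same partner, `[CH2:8]=[C:7](C)C`. C5 is a reacting atom: it carries the group and it also gains a bond, C5-C8, while N3 at the other end of the chain gains N3-C7. Two bonds form, and the ring C5, N2, N3, C7, C8 closes, five atoms in all.

Three things are open. Does the new group alter the barrier, and in which direction? Does the transition state keep the same balance between the two new bonds? Where do the charges at the ends of the chain sit?

An energy needs its terms fixed. Unless something else is named, an energy here is an electronic energy at ωB97M-V/def2-TZVP on geometries from B3LYP-D3(BJ)/def2-SVP in the gas phase, and a barrier is counted from the separated molecules. With those terms, what separates the two members? From the methyl member to the methoxycarbonyl member the barrier in electronic energy above the separated molecules at ωB97M-V/def2-TZVP//B3LYP-D3(BJ)/def2-SVP in the gas phase goes up by 4.7 kcal/mol, from 15.8 kcal/mol to 20.5 kcal/mol. How do they stand on the level that supplied the geometries? The barrier in electronic energy above the separated molecules at B3LYP-D3(BJ)/def2-SVP in the gas phase for the methoxycarbonyl member, 16.0 kcal/mol, is higher than that for the methyl member, 12.2 kcal/mol.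

Those figures describe heights and leave the structures at the top unexamined. Reading those structures takes defined measures. The charges are IAO charges and the bond orders are of Wiberg's kind, in the IAO basis, at B3LYP-D3(BJ)/def2-SVP. Where on the path do the two saddle points stand? The transition state is early in both members.

The group stands on C5. What charge does that atom carry while C5-C8 is forming? The charge on C5 at the transition state of the methyl member, -0.12 e, is more positive than that at the transition state of the methoxycarbonyl member, -0.17 e. Next come the two new bonds as a pair. How evenly do C5-C8 and N3-C7 change? The synchronicity at the transition state of the methoxycarbonyl member, 0.96, is larger than that at the transition state of the methyl member, 0.89. Which of the two stands further on in the methoxycarbonyl member? C5-C8 and N3-C7 are about equally far along at the transition state of the methoxycarbonyl member. What of the atoms of the partner, C7 and C8, and of the mean progress of the forming bonds? The two members are about the same in the mean share of their change in bond order that the two forming bonds have made, the charge on C8 and the charge on C7, all at the transition state.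

A sceptic also wants to know where the step ends, with the ring closed. What energy does each member reach there? The reaction energy in electronic energy between the separate, relaxed molecules of the two sides at ωB97M-V/def2-TZVP//B3LYP-D3(BJ)/def2-SVP in the gas phase for the methoxycarbonyl member, -34.3 kcal/mol, is higher than that for the methyl member, -42.5 kcal/mol.

Back at the transition state, one reacting atom remains to be checked: N3, the end of the chain that is bonding to C7. What charge does it carry in each member? The charge on N3 at the transition state of the methoxycarbonyl member, -0.08 e, is more positive than that at the transition state of the methyl member, -0.13 e. Does the charge on N3 go along with the barrier in this pair? In this pair the lower barrier in electronic energy above the separated molecules at ωB97M-V/def2-TZVP//B3LYP-D3(BJ)/def2-SVP in the gas phase goes with the more negative charge on N3 at the transition state.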